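`CC(=O)c1ccc([C:6]2([C:1](=[O:5])[N-:7][Cl:9])CCC2)cc1`

What does changing the group on C6 do to the one step in which that carbon passes from C1 to N7 while chloride departs?

Let us put both reactions on the board. The 4-acetylphenyl member is `CC(=O)c1ccc([C:6]2([C:1](=[O:5])[N-:7][Cl:9])CCC2)cc1>>CC(=O)c1ccc([C:6]2([N:7]=[C:1]=[O:5])CCC2)cc1.[Cl-:9]`, and the 4-methoxyphenyl member is `COc1ccc([C:6]2([C:1](=[O:5])[N-:7][Cl:9])CCC2)cc1>>COc1ccc([C:6]2([N:7]=[C:1]=[O:5])CCC2)cc1.[Cl-:9]`. Each starts as an anion with the negative charge drawn on N7, and N7 also carries Cl9. Both drawings hold the same saturated ring of four carbons. Reading from left to right, C6-N7 forms, C6-C1 breaks, N7-Cl9 breaks, and C1-N7 rises to a double bond.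

Now, where is the change? The aryl group is attached directly to C6, an atom that gains one bond and loses another in this step. The acetyl and methoxy groups themselves stand on the ring position opposite that attachment.

Three questions go up on the board. Does the barrier respond to this change? At C6, does the forming bond respond, or the breaking one? And what of N7-Cl9, which has no atom in common with C6?

We need a convention before any energy: unless the sentence names something else, read every energy as electronic energy at ωB97M-V/def2-TZVP on geometries from B3LYP-D3(BJ)/ma-def2-SVP (with p functions on hydrogen) in a conductor-like polarizable continuum model of water and every barrier as measured from the reactant at its lowest located minimum; the geometries were optimised in that medium too. Now the barrier itself: going from the 4-acetylphenyl member to the 4-methoxyphenyl member lowers the barrier in electronic energy above the reactant at its lowest located minimum at ωB97M-V/def2-TZVP//B3LYP-D3(BJ)/ma-def2-SVP (with p functions on hydrogen) in a conductor-like polarizable continuum model of water by 1.1 kcal/mol, from 21.7 kcal/mol to 20.6 kcal/mol.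

For the two saddle points we need one more convention: by bond order is meant the Wiberg bond order in the IAO basis, by charge the IAO charge, at B3LYP-D3(BJ)/ma-def2-SVP (with p functions on hydrogen). We begin with the forming bond at C6, where the optimised structures have C6-N7 at 2.20 Å at the transition state of the 4-acetylphenyl member and C6-N7 at 2.23 Å at the transition state of the 4-methoxyphenyl member. And the two bonds that break? The two members are about the same in the C6-C1 distance, the N7-Cl9 distance, the charge on C6, the charge on C1, the charge on N7 and the charge on Cl9, all at the transition state.

How evenly do the bonds change within each member? Take the 4-acetylphenyl member: at the transition state of the 4-acetylphenyl member, N7-Cl9 is further along than C6-N7, and N7-Cl9 is further along than C6-C1 at the transition state of the 4-acetylphenyl member. Then the 4-methoxyphenyl member: at the transition state of the 4-methoxyphenyl member, C6-N7 is less advanced than N7-Cl9, and N7-Cl9 is further along than C6-C1 at the transition state of the 4-methoxyphenyl member. For the two bonds at C6, at the transition state of the 4-methoxyphenyl member, C6-C1 is further along than C6-N7.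

Where on the path do the two saddle points stand? The transition state of the 4-acetylphenyl member is central, while the transition state of the 4-methoxyphenyl member is early.

The end of the step comes next: the reaction energy in electronic energy between the separate, relaxed molecules of the two sides at ωB97M-V/def2-TZVP//B3LYP-D3(BJ)/ma-def2-SVP (with p functions on hydrogen) in a conductor-like polarizable continuum model of water for the 4-methoxyphenyl member, -36.4 kcal/mol, is lower than that for the 4-acetylphenyl member, -35.1 kcal/mol.

Finally we look at the barriers again, this time as the geometry calculation has them: the barrier in electronic energy above the reactant at its lowest located minimum at B3LYP-D3(BJ)/ma-def2-SVP (with p functions on hydrogen) in a conductor-like polarizable continuum model of water for the 4-methoxyphenyl member, 11.8 kcal/mol, is lower than that for the 4-acetylphenyl member, 13.4 kcal/mol.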